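`C[C:9](C)([CH3:6])[C@:7](C)(N)[OH:3]`

How do the methyl carbon C6 and the hydroxyl oxygen O3 trade places between two neighbouring carbons?

Start at the reactant end of the path and read the reaction as drawn: `C[C:9](C)([CH3:6])[C@:7](C)(N)[OH:3]>>C[C:9](C)([OH:3])[C:7](C)(N)[CH3:6]`. The reactant is `C[C:9](C)([CH3:6])[C@:7](C)(N)[OH:3]`. C9 carries three methyl groups, and C6 is one of them. Its fourth neighbour is C7, which carries a methyl group of its own, an amino group and the hydroxyl oxygen O3. C7 is drawn as a stereocentre here. Now look across the arrow to `C[C:7]([CH3:6])(N)[C:9](C)(C)[OH:3]`. C9 carries two methyl groups, is joined to C7 as before, and has O3 as its new substituent. C7 keeps its methyl group and its amino group and has C6 as its new substituent, so it now bears two methyl groups and the stereocentre is gone. Four bonds are involved: C9-C6 breaks, C7-O3 breaks, C7-C6 forms and C9-O3 forms. The calculation has the reacting atoms in a ring of four atoms at the transition state. The drawing alone leaves open where that transition state lies and in what order the bonds change.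

For the path, the level is B3LYP-D3(BJ)/def2-SVP in the gas phase and the energies are given in electronic energy, unless something else is named; a barrier is counted from the minimum at the reactant end of the path. Here by bond order is meant the Wiberg bond order in the IAO basis, by charge the IAO charge.

Look at C7-O3 and C9-C6, the two bonds that the reactant has and the product lacks. At 3% of the stretch of the path in which the bonds change the electronic energy at B3LYP-D3(BJ)/def2-SVP in the gas phase is 24.6 kcal/mol above the minimum at the reactant end of the path, with C7-C6 at 2.50 Å (bond order 0.01), C9-O3 at 2.46 Å (0.01), C9-C6 at 1.55 Å (0.99), C7-O3 at 1.77 Å (0.72).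

Where does the transition state lie on the way? The transition state comes at 59% of the stretch of the path in which the bonds change. How far have the bond orders moved there on average? The four forming and breaking bonds have made 52% of their change in bond order at the transition state, on average: by that measure (under 40% early, over 60% late) it is central; where it lies on the way, in per cent of the stretch, is another measure. And what do C7-C6, C9-O3, C9-C6 and C7-O3 look like at that point? At 59% of the stretch of the path in which the bonds change the electronic energy at B3LYP-D3(BJ)/def2-SVP in the gas phase is 96.0 kcal/mol above the minimum at the reactant end of the path, with C7-C6 at 2.24 Å (bond order 0.27), C9-O3 at 2.12 Å (0.26), C9-C6 at 2.16 Å (0.38), C7-O3 at 2.37 Å (0.08). In the calculation the climb comes out as a barrier of 96.0 kcal/mol in electronic energy above the minimum at the reactant end of the path at B3LYP-D3(BJ)/def2-SVP in the gas phase, and a second level gives a barrier of 99.6 kcal/mol in electronic energy above the minimum at the reactant end of the path at ωB97M-V/def2-TZVP//B3LYP-D3(BJ)/def2-SVP in the gas phase.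

Do the bonds change together or one after the other? Along the path C7-O3 changes before C9-O3, and along the path C7-C6 lags behind C7-O3. Where does each bond reach its midpoint? C7-O3 is half changed at 31% of the stretch of the path in which the bonds change, and C9-C6 is half changed at 54% of that stretch. C7-C6 is half changed at 70% of that stretch, and C9-O3 is half changed at 70% of that stretch. The path has a single stage.

Now read C7-C6 and C9-O3, the two new bonds, near the close of the stretch. At 97% of the stretch of the path in which the bonds change the electronic energy at B3LYP-D3(BJ)/def2-SVP in the gas phase is 40.0 kcal/mol above the minimum at the reactant end of the path, with C7-C6 at 1.85 Å (bond order 0.86), C9-O3 at 1.63 Å (0.86), C9-C6 at 2.50 Å (0.01), C7-O3 at 2.51 Å (0.02). The point at 97% of that stretch is not the path's end: its energy stands 39.8 kcal/mol above the minimum at the product end of the path. The step has a reaction energy in electronic energy between the minima at the two ends of the path at B3LYP-D3(BJ)/def2-SVP in the gas phase that comes to 0.2 kcal/mol.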